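`C[CH:4](N)[NH:3][CH:8](C)[CH:9](C)O`

An amino group on C4 and a hydroxyl group on C9 sit right at the reacting atoms of this step, drawn as `C[CH:4](N)[NH:3][CH:8](C)[CH:9](C)O>>C/[C:4](N)=[NH+:3]\[CH-:8]C.C[CH2:9]O`. Sorted by what happens to the bonds, this step stands with steps that start from one molecule, from two public data sets, recomputed at one level, in which likewise a carbon-hydrogen bond forms, a carbon-carbon bond breaks, a carbon-hydrogen bond breaks and a carbon-nitrogen single bond becomes a double bond. The sorting looks at the changing bonds and at which of them share an atom, at nothing beyond in the molecule; the members hold up to 10 non-hydrogen atoms. The reactant is one open-chain molecule. C4, C8 and C9 each also carry a methyl group. C4 is bonded to two nitrogens, that of the amino group and N3, and it holds the hydrogen H4. N3 bears one hydrogen and links C4 to C8. C8 bears one hydrogen and is bonded to C9, which bears one hydrogen of its own. Two bonds break in the step, C4-H4 and C9-C8, and one forms, C9-H4. H4 takes on C9 the place that C8 held. C4-N3 rises to a double bond. The one molecule gives two products. One is ethanol, with H4 as the new hydrogen on C9. The other has the new double bond between C4 and N3, a formal positive charge on N3 and a formal negative charge on C8. Measured from the minimum at the reactant end of the path, the two barriers share one level, B3LYP-D3(BJ)/def2-SVP in the gas phase, which also gave geometries and harmonic frequencies; in this class one molecule passes through the saddle point. At absolute zero the vibrations still hold energy, the zero-point energy; its change up to the saddle point corrects the electronic barrier. For this step the calculation gives 76.6 kcal/mol in electronic energy and 70.4 kcal/mol with zero-point energy: its correction is -6.2 kcal/mol. 69 steps counted for the class: a median correction of -5.8 kcal/mol, four in five between -6.5 kcal/mol and -4.4 kcal/mol; this step's correction lies inside that range. For a further step of the class: its electronic barrier less 5.8 kcal/mol, margin 1.4 kcal/mol: enough in at least four of five counted steps. Applied here the rule yields 70.8 kcal/mol, the calculation 70.4 kcal/mol; that leaves 0.4 kcal/mol, which is inside the margin. This step's electronic barrier is better taken from ωB97M-V/def2-TZVP, which on the same geometries gives 88.8 kcal/mol.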